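`[BH3-:8][NH3+:7].COC/[CH:2]=[N:3]/c1ccccc1`

I start with the drawing. One partner is `[BH3-:8][NH3+:7]`, with H8 on the boron B8 and H7 on the nitrogen N7. The other partner is an imine with a phenyl ring on N3. C2 is the imine carbon, and it holds the group that varies. In one member that group is methoxymethyl, `COC/[CH:2]=[N:3]/c1ccccc1`. In the other it is cyclopropyl, `C(=N\c1ccccc1)/C1CC1`. The change sits directly on an atom that gains a bond.

I write the bonds down before anything else. H8-C2 forms and H7-N3 forms. B8-H8 breaks and H7-N7 breaks. C2-N3 drops to a single bond. Two hydrogens leave the partner, and the imine takes both. That much is certain from the drawing alone.

Next, what should the group on C2 do? The forecaster reasoned that the cyclopropyl ring would push electron density toward C2. That should make C2 a poorer hydride acceptor. The forecaster argued that the ether oxygen of methoxymethyl would pull electron density through the sigma framework. C2 should then accept hydride more easily. It thought that the oxygen might also organise the cyclic arrangement through a weak contact with a hydrogen on N7 or with the boron. The forecaster expected the methoxymethyl member to have the lower barrier and guessed a size for the gap.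

Now the energies. What follows is electronic energy at ωB97M-V/def2-TZVP on geometries from B3LYP-D3(BJ)/def2-SVP in the gas phase wherever nothing else is named, with each barrier counted from the separated molecules. The blind forecast that the methoxymethyl member would have the lower barrier holds: the barrier in electronic energy above the separated molecules at ωB97M-V/def2-TZVP//B3LYP-D3(BJ)/def2-SVP in the gas phase for the cyclopropyl member, 11.2 kcal/mol, is higher than that for the methoxymethyl member, 10.0 kcal/mol. As for the size of the gap, the blind forecast of 2.0 kcal/mol for the gap by which the methoxymethyl member would lie below the other, both barriers taken in electronic energy above the separated molecules at ωB97M-V/def2-TZVP//B3LYP-D3(BJ)/def2-SVP in the gas phase, came out 0.8 kcal/mol too large, which counts as a hit. In the calculation, the barrier in electronic energy above the separated molecules at ωB97M-V/def2-TZVP//B3LYP-D3(BJ)/def2-SVP in the gas phase of the methoxymethyl member lies 1.2 kcal/mol below that of the cyclopropyl member.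

I keep that figure in mind and open up the two transition states. Charges are IAO charges and bond orders are Wiberg bond orders in the IAO basis, at B3LYP-D3(BJ)/def2-SVP. The transition state is early in both members.

The group stands on C2. The bond to ask about now is H8-C2, with B8-H8 beside it. At the transition state of the methoxymethyl member, B8-H8 and H8-C2 are about equally far along. B8-H8 and H8-C2 are about equally far along at the transition state of the cyclopropyl member. Setting the members side by side, the two members are about the same in the share of its change in bond order that H8-C2 has made, the share of its change in bond order that B8-H8 has made, the charge on H7, the charge on N7, the charge on B8, the charge on H8 and the charge on N3, all at the transition state.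

I look at the carbon that bears the group. The charge there comes to 0.03 e on C2 at the transition state of the methoxymethyl member and 0.05 e on C2 at the transition state of the cyclopropyl member.

Now the nitrogen side. H7 leaves N7 and lands on N3. I take the new bond to N3 at once: the share of its change in bond order that H7-N3 has made at the transition state of the methoxymethyl member, 30%, is smaller than that at the transition state of the cyclopropyl member, 36%. I turn to the bond that breaks. Here H7-N7 has made 30% of its change in bond order at the transition state of the methoxymethyl member, and H7-N7 has made 35% of its change in bond order at the transition state of the cyclopropyl member. I check each member's balance on this hydrogen. H7-N3 and H7-N7 are about equally far along at the transition state of the methoxymethyl member, and H7-N3 and H7-N7 are about equally far along at the transition state of the cyclopropyl member.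

Where does the step end? The reaction energy in electronic energy between the separate, relaxed molecules of the two sides at ωB97M-V/def2-TZVP//B3LYP-D3(BJ)/def2-SVP in the gas phase for the methoxymethyl member, -33.2 kcal/mol, is lower than that for the cyclopropyl member, -29.0 kcal/mol.

One final look at the barrier pair: the barrier in electronic energy above the separated molecules at B3LYP-D3(BJ)/def2-SVP in the gas phase for the cyclopropyl member, 3.5 kcal/mol, is higher than that for the methoxymethyl member, 1.3 kcal/mol.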